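Let's begin with the step as drawn: `CN(C)C(=O)[CH:8]=[N+:4]=[N-:6].COCC[C:5]#[CH:9]>>COCC[C:5]1=[CH:9][C@@H:8](C(=O)N(C)C)[N:4]=[N:6]1`. What sits on the reacting atoms? C8, the carbon of the diazo group, carries the dimethylamide group and one hydrogen. At the other end of the dipole stands N6, the terminal nitrogen. In the alkyne, C5 carries the methoxyethyl chain and C9 carries a hydrogen. The step drawn here, read from left to right, is a 1,3-dipolar cycloaddition of a diazo compound to an alkyne. Which bonds must change? C8-C9 forms, N6-C5 forms, C5-C9 drops from a triple to a double bond, and C8-N4 drops to a single bond. The product you get is a ring of five atoms.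

What would you predict from the structures alone? The forecaster reasoned that the dimethylamide group would pull electron density out of the dipole. The forecaster judged that this would deactivate the dipole toward a merely alkyl-substituted alkyne. The alkyne should also pay a distortion penalty to bend its linear framework. The forecaster reasoned that trading the triple bond and the cumulated diazo system for two sigma bonds and a conjugated ring would give a negative reaction energy.

So how high is the barrier? What follows is electronic energy at ωB97M-V/def2-TZVP on geometries from B3LYP-D3(BJ)/def2-SVP in the gas phase, with each barrier counted from the separated molecules, wherever nothing else is named. The calculation gives a barrier of 20.8 kcal/mol above the separated molecules, in electronic energy at ωB97M-V/def2-TZVP//B3LYP-D3(BJ)/def2-SVP in the gas phase. The blind forecast of 22.0 kcal/mol for the barrier in electronic energy above the separated molecules at ωB97M-V/def2-TZVP//B3LYP-D3(BJ)/def2-SVP in the gas phase proved 1.2 kcal/mol too high, which counts as a hit.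

Is that the only number you can quote for this saddle point? Start from there, and the first stop is a barrier of 22.6 kcal/mol above the separated molecules, in electronic energy with zero-point energy at ωB97M-V/def2-TZVP//B3LYP-D3(BJ)/def2-SVP in the gas phase. Then comes a barrier of 21.7 kcal/mol above the separated molecules, in enthalpy at ωB97M-V/def2-TZVP//B3LYP-D3(BJ)/def2-SVP in the gas phase. Free energy is next, and here you meet a barrier of 36.2 kcal/mol above the separated molecules, in free energy (harmonic, 1 atm) at ωB97M-V/def2-TZVP//B3LYP-D3(BJ)/def2-SVP in the gas phase. The low modes get their own treatment in a barrier of 37.0 kcal/mol above the separated molecules, in free energy (low modes after Grimme, 1 atm) at ωB97M-V/def2-TZVP//B3LYP-D3(BJ)/def2-SVP in the gas phase.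

What is a standard state? For dissolved molecules, it is the agreed concentration at which every species is counted, on the molar scale and with no gas pressure involved. On that footing you find a barrier of 34.3 kcal/mol above the separated molecules, in free energy (harmonic, 1 M) at ωB97M-V/def2-TZVP//B3LYP-D3(BJ)/def2-SVP in the gas phase. The low-mode treatment on the same footing brings a barrier of 35.1 kcal/mol above the separated molecules, in free energy (low modes after Grimme, 1 M) at ωB97M-V/def2-TZVP//B3LYP-D3(BJ)/def2-SVP in the gas phase.

Now keep the geometries and change the method. With the saddle point and the minima on both sides kept as optimised at B3LYP-D3(BJ)/def2-SVP, the barrier in electronic energy above the separated molecules in the gas phase comes to 14.1 kcal/mol at B3LYP-D3(BJ)/def2-SVP, 22.4 kcal/mol at B3LYP/6-31G(d), 18.9 kcal/mol at B3LYP-D3(BJ)/def2-TZVP, 23.2 kcal/mol at ωB97X-D/def2-TZVP and 20.8 kcal/mol at ωB97M-V/def2-TZVP. How does each compare with the level of the geometry? First, with B3LYP-D3(BJ)/def2-SVP as the reference, B3LYP/6-31G(d)//B3LYP-D3(BJ)/def2-SVP gives a barrier, counted from the separated molecules, that is 8.3 kcal/mol higher, in electronic energy in the gas phase. Next, with B3LYP-D3(BJ)/def2-SVP as the reference, B3LYP-D3(BJ)/def2-TZVP//B3LYP-D3(BJ)/def2-SVP gives a barrier, counted from the separated molecules, that is 4.8 kcal/mol higher, in electronic energy in the gas phase. Then, with B3LYP-D3(BJ)/def2-SVP as the reference, ωB97X-D/def2-TZVP//B3LYP-D3(BJ)/def2-SVP gives a barrier, counted from the separated molecules, that is 9.1 kcal/mol higher, in electronic energy in the gas phase.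

What happens when you leave the gas phase? For acetonitrile, the barrier, counted from the separated molecules, rises by 3.5 kcal/mol on the way from the gas phase into a conductor-like polarizable continuum model of acetonitrile, at B3LYP-D3(BJ)/def2-SVP, in electronic energy. Again for acetonitrile, the barrier, counted from the separated molecules, rises by 2.4 kcal/mol on the way from the gas phase into the SMD (solvation model based on density) continuum model of acetonitrile, at B3LYP-D3(BJ)/def2-SVP, in electronic energy. For toluene, the barrier, counted from the separated molecules, rises by 1.9 kcal/mol on the way from the gas phase into a conductor-like polarizable continuum model of toluene, at B3LYP-D3(BJ)/def2-SVP, in electronic energy. Again for toluene, the barrier, counted from the separated molecules, moves by 1.0 kcal/mol on the way from the gas phase into the SMD (solvation model based on density) continuum model of toluene, at B3LYP-D3(BJ)/def2-SVP, in electronic energy: the two values count as about the same.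

Where does the step lead? The step has a reaction energy of -47.3 kcal/mol between the minima at the two ends of the path, in electronic energy at ωB97M-V/def2-TZVP//B3LYP-D3(BJ)/def2-SVP in the gas phase. The same ends show a reaction energy of -43.4 kcal/mol between the minima at the two ends of the path, in electronic energy at B3LYP-D3(BJ)/def2-SVP in the gas phase. The molecules show a reaction energy of -51.0 kcal/mol between the separate, relaxed molecules of the two sides, in electronic energy at ωB97M-V/def2-TZVP//B3LYP-D3(BJ)/def2-SVP in the gas phase. The blind forecast of -46.0 kcal/mol for the reaction energy in electronic energy between the separate, relaxed molecules of the two sides at ωB97M-V/def2-TZVP//B3LYP-D3(BJ)/def2-SVP in the gas phase proved 5.0 kcal/mol too high.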